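The groups on and next to the reacting atoms can be read straight off the drawing: `C/[N:4]=[N+:8](\C)[N-:6]c1ccccc1.Cl[C:2]#[CH:9]>>C[N:4]1[N:8](C)[N:6](c2ccccc2)[CH:9]=[C:2]1Cl`.

The step drawn here, read from left to right, is a 1,3-dipolar cycloaddition of an azimine to an alkyne.

The azimine is an open chain of three nitrogens. N4 at one end carries a methyl group and is drawn double-bonded to the central N8, which carries a second methyl group and the formal positive charge. N6 at the other end carries a phenyl group and the formal negative charge, and a single bond joins it to N8. The alkyne has its triple bond between C2, which carries a chlorine, and C9, which carries a hydrogen. Two bonds form: N4-C2 joins the methyl-bearing end of the chain to the chlorine-bearing carbon, and N6-C9 joins the phenyl-bearing end to the carbon with the hydrogen. N4-N8 drops to a single bond. C2-C9 is a double bond in the product, a five-membered ring of three nitrogens and two carbons that carries no formal charge.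

Each barrier stands above the separated molecules; the structures are the gas-phase ones throughout, and a solvent model is laid on them in single-point calculations; every barrier here is an electronic energy at B3LYP-D3(BJ)/def2-SVP. This step has a barrier of 13.7 kcal/mol in a conductor-like polarizable continuum model of acetonitrile and one of 12.4 kcal/mol in the SMD (solvation model based on density) continuum model of acetonitrile: a change of -1.3 kcal/mol. In the class as counted, 418 steps, eight of ten shifts lie from -1.5 kcal/mol to -0.5 kcal/mol, around a median of -1.0 kcal/mol; this step belongs to those counted and lies within that span. Where a further step of this class comes in, the barrier in the SMD model of acetonitrile is estimated as the one in the conductor-like model of acetonitrile less 1.0 kcal/mol; the margin on that is 0.5 kcal/mol (so far does the span reach from its median); the margin takes up the spread of the shift: how near a continuum model comes to a real solvent is another matter. With this step's own numbers the rule reads 13.7 kcal/mol less 1.0 kcal/mol, or 12.7 kcal/mol; computed in the SMD model of acetonitrile, the barrier is 12.4 kcal/mol; the gap, 0.3 kcal/mol, lies inside the margin; with nothing taken off the gap would be 1.3 kcal/mol.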